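Bonds to make and break, on the drawing `[CH2:4]=[CH:9][CH:6]=[CH2:8].C[CH:3]=[S:1]>>C[C@H:3]1[CH2:4][CH:9]=[CH:6][CH2:8][S:1]1`: C4-C3 and C8-S1 have to form. C3-S1 drops to a single bond, C4-C9 and C6-C8 drop to single bonds, and C9-C6 rises to a double bond. Nothing in the drawing comes apart outright: the sulfur keeps its carbon, and the four carbons of the diene stay in one chain. C3 carries the methyl group from start to finish, and the product is a ring of six atoms with one sulfur in it.

As drawn, from left to right, this step is a hetero-Diels-Alder reaction of a diene with a thiocarbonyl compound.

As someone who makes molecules, I want one number from this: how high is the barrier? Then comes the question I put to any computed barrier: how different is that number at another level? The saddle point and the minima on both sides were optimised at B3LYP-D3(BJ)/def2-SVP. The saddle point is endo, with its reacting atoms forming a ring of six. Every other level here is a single point on those same structures.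

What follows is electronic energy at B3LYP-D3(BJ)/def2-SVP in the gas phase wherever nothing else is named, with each barrier counted from the separated molecules. For the saddle point, the calculation has a barrier in electronic energy above the separated molecules at B3LYP-D3(BJ)/def2-SVP in the gas phase that comes to 5.0 kcal/mol.

Now the other levels, one at a time. The level with the other basis set comes first, and there we find a barrier in electronic energy above the separated molecules at B3LYP/6-31G(d)//B3LYP-D3(BJ)/def2-SVP in the gas phase that comes to 13.1 kcal/mol. Another functional on the basis set we started with brings a barrier in electronic energy above the separated molecules at PBE0-D3(BJ)/def2-SVP//B3LYP-D3(BJ)/def2-SVP in the gas phase that comes to 3.6 kcal/mol. One further functional on that basis set gives a barrier in electronic energy above the separated molecules at ωB97X-D/def2-SVP//B3LYP-D3(BJ)/def2-SVP in the gas phase that comes to 9.6 kcal/mol.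

What about the far end of the path, the product against the starting molecules? The geometry's own level has a reaction energy in electronic energy between the separate, relaxed molecules of the two sides at B3LYP-D3(BJ)/def2-SVP in the gas phase that comes to -41.3 kcal/mol. The level with the other basis set has a reaction energy in electronic energy between the separate, relaxed molecules of the two sides at B3LYP/6-31G(d)//B3LYP-D3(BJ)/def2-SVP in the gas phase that comes to -33.9 kcal/mol. The next functional brings a reaction energy in electronic energy between the separate, relaxed molecules of the two sides at PBE0-D3(BJ)/def2-SVP//B3LYP-D3(BJ)/def2-SVP in the gas phase that comes to -50.9 kcal/mol. The last one gives a reaction energy in electronic energy between the separate, relaxed molecules of the two sides at ωB97X-D/def2-SVP//B3LYP-D3(BJ)/def2-SVP in the gas phase that comes to -46.7 kcal/mol.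

Back to the barrier, the number I plan around, and to each level set beside the geometry's own, in the same sequence. Take the other basis set again: in electronic energy in the gas phase, the change from B3LYP-D3(BJ)/def2-SVP to B3LYP/6-31G(d)//B3LYP-D3(BJ)/def2-SVP raises the barrier, counted from the separated molecules, by 8.1 kcal/mol (this shift includes the effect of dropping the dispersion correction). Turning to the second functional, in electronic energy in the gas phase, the change from B3LYP-D3(BJ)/def2-SVP to PBE0-D3(BJ)/def2-SVP//B3LYP-D3(BJ)/def2-SVP lowers the barrier, counted from the separated molecules, by 1.4 kcal/mol. Finally, for the last of the three levels, in electronic energy in the gas phase, the change from B3LYP-D3(BJ)/def2-SVP to ωB97X-D/def2-SVP//B3LYP-D3(BJ)/def2-SVP raises the barrier, counted from the separated molecules, by 4.6 kcal/mol.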